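A: Start with what is drawn in `C[Si](C)(C)O[C@H:3](C)/[CH:4]=[CH:2]\[CH:8]=[CH2:9]`. C3 carries H3, a methyl group and the trimethylsilyloxy group. Next to it runs the chain C4, C2, C8, C9, and C9 is an unsubstituted methylene end.
B: Which bonds must change to reach `C[Si](C)(C)O/[C:3](C)=[CH:4]/[CH:2]=[CH:8]\[CH3:9]`?
A: H3-C3 breaks and H3-C9 forms. C3-C4 rises to a double bond and C4-C2 drops to a single bond. C2-C8 rises to a double bond and C8-C9 drops to a single bond.
B: How high would one place the climb from the structures alone?
A: The forecaster reasoned that the methyl group and the oxygen lone pair at C3 weaken the bond to H3. It thought that C9 is the easiest place for the hydrogen to land. The barrier was therefore expected to lie somewhat below that of an unsubstituted cis-pentadiene.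
B: And the energy of the reaction?
A: The forecaster argued that both double bonds of the product end up with further substituents. It reasoned that the oxygen lone pair can delocalize into the new diene. On balance a moderately downhill step was expected.
B: Then fix the convention.
A: For everything below, the level is ωB97M-V/def2-TZVP//B3LYP-D3(BJ)/def2-SVP in the gas phase and the energies are given in electronic energy, unless something else is named; a barrier is counted from the reactant at its lowest located minimum. For this hydrogen shift the calculation finds a 36.6 kcal/mol barrier in electronic energy above the reactant at its lowest located minimum at ωB97M-V/def2-TZVP//B3LYP-D3(BJ)/def2-SVP in the gas phase.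
B: So, on the height of the saddle point?
A: The blind forecast of 31.0 kcal/mol for the barrier in electronic energy above the reactant at its lowest located minimum at ωB97M-V/def2-TZVP//B3LYP-D3(BJ)/def2-SVP in the gas phase lies 5.6 kcal/mol under the calculated value.
B: What does the other side of the step give?
A: The computed result is a reaction energy in electronic energy between the separate, relaxed molecules of the two sides at ωB97M-V/def2-TZVP//B3LYP-D3(BJ)/def2-SVP in the gas phase that comes to -6.3 kcal/mol. The blind forecast of -6.0 kcal/mol for the reaction energy in electronic energy between the separate, relaxed molecules of the two sides at ωB97M-V/def2-TZVP//B3LYP-D3(BJ)/def2-SVP in the gas phase lies 0.3 kcal/mol over the calculated value and counts as a hit.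
B: One saddle point, several levels. What do they give?
A: With the saddle point and the minima on both sides kept as optimised at B3LYP-D3(BJ)/def2-SVP, the barrier in electronic energy above the reactant at its lowest located minimum in the gas phase comes to 32.3 kcal/mol at B3LYP-D3(BJ)/def2-SVP, 31.4 kcal/mol at PBE0-D3(BJ)/def2-TZVP, 35.5 kcal/mol at ωB97X-D/6-311+G(d,p), 35.8 kcal/mol at ωB97X-D/def2-TZVP and 36.6 kcal/mol at ωB97M-V/def2-TZVP.
B: And each shift against the level of the geometry?
A: In turn, going from B3LYP-D3(BJ)/def2-SVP to PBE0-D3(BJ)/def2-TZVP//B3LYP-D3(BJ)/def2-SVP, in electronic energy in the gas phase, moves the barrier, counted from the reactant at its lowest located minimum, by 0.9 kcal/mol, which counts as about the same. Next, going from B3LYP-D3(BJ)/def2-SVP to ωB97X-D/6-311+G(d,p)//B3LYP-D3(BJ)/def2-SVP, in electronic energy in the gas phase, raises the barrier, counted from the reactant at its lowest located minimum, by 3.2 kcal/mol. Finally, going from B3LYP-D3(BJ)/def2-SVP to ωB97X-D/def2-TZVP//B3LYP-D3(BJ)/def2-SVP, in electronic energy in the gas phase, raises the barrier, counted from the reactant at its lowest located minimum, by 3.5 kcal/mol.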